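The alkyne `[CH:4]#[C:8]CCCC` has its triple bond between C8 and C4. C4 stands at the end of the chain and carries one hydrogen; C8 carries the butyl chain. The second structure, `[BH:1]1OCCO1`, is a five-membered ring of one boron, two oxygen and two carbon atoms. In that ring B1 stands between the two oxygen atoms, and its third neighbour is H1. Each oxygen atom links B1 to one carbon of a two-carbon bridge.

The step as drawn is `CCCC[C:8]#[CH:4].C1CO[BH:1]O1>>CCCC[C:8](=[CH2:4])[B:1]1OCCO1`. The step drawn here, read from left to right, is a hydroboration of an alkyne by a free monomeric borane, boron and hydrogen adding to one side over four centres. The drawing fixes the changes of connection: C8-B1 forms, C4-H1 forms and B1-H1 breaks. Four atoms are involved: C8, C4, B1 and H1. C8-C4 is drawn triple on the left of the arrow and double on the right. On the right, C8 bears the butyl chain, B1 and C4, while C4 bears two hydrogens, one of them the former H1. In the drawing, H1 moves from B1 to C4. B1 keeps both oxygen atoms, so the ring stays whole, and its third neighbour is now C8 in place of H1.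

Open from the drawing alone are the place of the transition state on the path, its height, and the energies of the two ends of the path relative to each other. Here the level is B3LYP-D3(BJ)/def2-SVP in the gas phase, energies are told in electronic energy and a barrier is measured from the complex of the two partners, save where something else is named. Bond orders are Wiberg bond orders in the IAO basis and charges are IAO charges.

The three bonds to follow are C8-B1, C4-H1 and B1-H1. The point at 3% of the stretch of the path in which the bonds change has an electronic energy at B3LYP-D3(BJ)/def2-SVP in the gas phase of 21.4 kcal/mol above the complex of the two partners, with 2.37 Å for C8-B1 (bond order 0.14), 2.31 Å for C4-H1 (0.00), 1.20 Å for B1-H1 (0.92).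

Where on this path does the transition state lie? 55% of the stretch of the path in which the bonds change lies before the transition state. Judged by how far the bond changes have come at the transition state, 36% on average (under 40% early, over 60% late), the transition state is early; the per cent of the stretch says where it lies on the way, which is another measure. How high does the transition state stand? The calculation finds a barrier that comes to 37.7 kcal/mol above the complex of the two partners, in electronic energy at B3LYP-D3(BJ)/def2-SVP in the gas phase, set beside a barrier that comes to 38.9 kcal/mol above the complex of the two partners, in electronic energy at ωB97M-V/def2-TZVP//B3LYP-D3(BJ)/def2-SVP in the gas phase. The path has a single stage.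

Then attention returns to H1, standing between B1 and C4, and to C8. The point at 76% of the stretch of the path in which the bonds change has an electronic energy at B3LYP-D3(BJ)/def2-SVP in the gas phase of 19.3 kcal/mol above the complex of the two partners, with 1.55 Å for C8-B1 (bond order 0.81), 1.17 Å for C4-H1 (0.71), 1.56 Å for B1-H1 (0.19). The path goes on beyond the point at 76% of that stretch: the energy there is still 62.0 kcal/mol above the minimum at the product end of the path. The calculation gives a -42.7 kcal/mol reaction energy between the minima at the two ends of the path, in electronic energy at B3LYP-D3(BJ)/def2-SVP in the gas phase.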